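`C[C:5](=[O:7])[N:9](C(F)F)[Si:2](C)(C)C>>C/[C:5]([O:7][Si:2](C)(C)C)=[N:9]\C(F)F`

`COC[N:9]([C:5](C)=[O:7])[Si:2](C)(C)C>>COC/[N:9]=[C:5](\C)[O:7][Si:2](C)(C)C`

As drawn, from left to right, either reaction is a 1,3-shift of a silyl group from nitrogen to oxygen.

The single change: the group on N9 is a difluoromethyl group in the difluoromethyl member and a methoxymethyl group in the methoxymethyl member. Everything else in the two drawings is the same. Each reactant is an acetamide whose nitrogen, N9, carries three substituents: the carbonyl carbon C5, a trimethylsilyl group through Si2, and the varied group. C5 also holds a methyl group and the carbonyl oxygen O7. The difluoromethyl group is one carbon bearing two fluorines and a hydrogen, bonded straight to N9. The methoxymethyl group puts a methylene carbon on N9, and that carbon carries the methoxy oxygen.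

Bond changes, identical in both members: Si2-O7 forms and Si2-N9 breaks. In the same step N9-C5 rises to a double bond and C5-O7 drops to a single bond. Worth remembering where the varied group sits: directly on N9, an atom that loses a bond to silicon, though no bond within the group changes as drawn. The products are silyl imidates: C5 holds the methyl group, the silylated O7 and a double bond to N9, and N9 keeps the varied group.

Every barrier below is computed at B3LYP-D3(BJ)/def2-SVP in the gas phase; at 1.0 kcal/mol or less a gap counts as too close to call; each structure is optimised at B3LYP-D3(BJ)/def2-SVP, and the harmonic frequencies are computed on it at the same level; both members' barriers are counted from the reactant at its lowest located minimum; for the free energies every molecule counts as an ideal gas at 1 atm and 298.15 K.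

In electronic energy one finds a barrier of 18.3 kcal/mol for the difluoromethyl member and of 19.4 kcal/mol for the methoxymethyl member, a gap of 1.1 kcal/mol with the difluoromethyl member as the lower.

The barriers in free energy are 17.3 kcal/mol for the difluoromethyl member and 18.4 kcal/mol for the methoxymethyl member; the difluoromethyl member's is the lower by 1.1 kcal/mol.

With the change of the kind of energy the difluoromethyl member's barrier moves by -1.0 kcal/mol and the methoxymethyl member's by -1.0 kcal/mol; the gap, the methoxymethyl member's barrier less the difluoromethyl member's, stays at +1.1 kcal/mol: unchanged to the tenth.

For the 236 pairs counted in this class, which 163 reactions make up, 0.6 kcal/mol is the median size of a barrier's move and 0.5 kcal/mol that of a gap's; eight of ten gaps move by 1.2 kcal/mol or less; taken over the 158 pairs whose gap is called in electronic energy: the same order in free energy in 127, the other order in 2, too close to call in 29; this pair is one of those counted.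

For a further pair of this class, the estimate of the gap in free energy is the gap in electronic energy, to within 1.2 kcal/mol in eight cases of ten; a single barrier moves further, though by less than twice as much: 0.6 kcal/mol in the median against 0.5 kcal/mol; the 1.2 kcal/mol comes from the spread of the gaps' moves and says nothing of the error of the harmonic treatment.

Worked on this pair: a move of 0.0 kcal/mol, within the allowance of 1.2 kcal/mol; the order of the two holds, with the difluoromethyl member the lower in electronic energy as in free energy.

How often such an estimate holds was counted on some computed cases of the class; for further cases it may hold less often.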